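Let us start with what the drawing shows. In `COC(OC)/[CH:5]=[CH:2]/[O:4][CH2:6]/[CH:9]=[CH:8]\C` the oxygen O4 ties a vinyl unit, C5 and C2, to an allyl unit, C6, C9 and C8. C5 carries the carbon that bears two methoxy groups. C8 carries a methyl group, and the C9-C8 double bond is drawn cis. The far ends are C5 and C8, and the product `COC(OC)[C@H:5]([C@H:8](C)[CH:9]=[CH2:6])[CH:2]=[O:4]` has them joined. C5-C8 forms and O4-C6 breaks. C2-O4 rises to a double bond, the aldehyde, and C6-C9 rises to a double bond, now a terminal alkene. C5-C2 drops to a single bond, and C9-C8 drops to a single bond. At the transition state the reacting atoms form a ring of six atoms, a chair.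

What would one say with no computer at hand? The forecaster reasoned that the cis methyl group on C8 would have to take a pseudoaxial place in the chair, and it reasoned that this should cost some energy. The forecaster thought the two methoxy oxygens near C5 might stabilise the vinyl end a little, but it thought their size would get in the way of the new bond. It therefore expected a barrier somewhat above that of the unsubstituted parent. For the reaction energy, the forecaster argued that the strong carbonyl bond should drive the step. It expected the terminal alkene and the two neighbouring stereocentres to take some of that back.

Now we need a convention: barriers are counted from the reactant at its lowest located minimum; unless something else is named they are given in electronic energy, in the gas phase, at ωB97M-V/def2-TZVP//B3LYP-D3(BJ)/def2-SVP. For our chair the calculation gives a 31.2 kcal/mol barrier in electronic energy above the reactant at its lowest located minimum at ωB97M-V/def2-TZVP//B3LYP-D3(BJ)/def2-SVP in the gas phase. On the height of the climb, the blind forecast of 28.5 kcal/mol for the barrier in electronic energy above the reactant at its lowest located minimum at ωB97M-V/def2-TZVP//B3LYP-D3(BJ)/def2-SVP in the gas phase was 2.7 kcal/mol too low. The blind forecast of -16.0 kcal/mol for the reaction energy in electronic energy between the separate, relaxed molecules of the two sides at ωB97M-V/def2-TZVP//B3LYP-D3(BJ)/def2-SVP in the gas phase was 1.2 kcal/mol too high, which counts as a hit.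

Next we change the kind of energy. Zero-point energy is the vibrational energy that a molecule keeps even in its lowest state. With it we have a 30.1 kcal/mol barrier in electronic energy with zero-point energy above the reactant at its lowest located minimum at ωB97M-V/def2-TZVP//B3LYP-D3(BJ)/def2-SVP in the gas phase. The thermal terms lead to a 29.5 kcal/mol barrier in enthalpy above the reactant at its lowest located minimum at ωB97M-V/def2-TZVP//B3LYP-D3(BJ)/def2-SVP in the gas phase. Then comes a 32.2 kcal/mol barrier in free energy (harmonic, 1 atm) above the reactant at its lowest located minimum at ωB97M-V/def2-TZVP//B3LYP-D3(BJ)/def2-SVP in the gas phase. Treating the soft vibrations differently, we find a 31.3 kcal/mol barrier in free energy (low modes after Grimme, 1 atm) above the reactant at its lowest located minimum at ωB97M-V/def2-TZVP//B3LYP-D3(BJ)/def2-SVP in the gas phase. For the standard state, going from electronic energy to free energy (low modes after Grimme, 1 M) at B3LYP-D3(BJ)/def2-SVP in the gas phase moves the barrier, counted from the reactant at its lowest located minimum, by 0.1 kcal/mol, which counts as about the same.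

We keep the geometries and change the level: the barrier in electronic energy above the reactant at its lowest located minimum in the gas phase, always with the saddle point and the minima on both sides as optimised at B3LYP-D3(BJ)/def2-SVP, comes to 25.2 kcal/mol at B3LYP-D3(BJ)/def2-SVP, 32.2 kcal/mol at M06-2X/def2-TZVP, 32.0 kcal/mol at ωB97X-D/def2-TZVP and 31.2 kcal/mol at ωB97M-V/def2-TZVP. One step of that comparison: set against B3LYP-D3(BJ)/def2-SVP, M06-2X/def2-TZVP//B3LYP-D3(BJ)/def2-SVP raises the barrier, counted from the reactant at its lowest located minimum, by 6.9 kcal/mol, both in electronic energy in the gas phase. Another: set against B3LYP-D3(BJ)/def2-SVP, ωB97X-D/def2-TZVP//B3LYP-D3(BJ)/def2-SVP raises the barrier, counted from the reactant at its lowest located minimum, by 6.7 kcal/mol, both in electronic energy in the gas phase.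

The medium remains. For acetonitrile, going from the gas phase to the SMD (solvation model based on density) continuum model of acetonitrile at B3LYP-D3(BJ)/def2-SVP, in electronic energy, moves the barrier, counted from the reactant at its lowest located minimum, by 0.3 kcal/mol, which counts as about the same. For toluene, going from the gas phase to the SMD (solvation model based on density) continuum model of toluene at B3LYP-D3(BJ)/def2-SVP, in electronic energy, moves the barrier, counted from the reactant at its lowest located minimum, by 0.3 kcal/mol, which counts as about the same.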